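`C=[C:5](C(C)N)[N+:9]#[C-:2]`

Notes to self on the isocyanide-to-nitrile step. Two bonds change: C5-N9 breaks and C5-C2 forms. Nothing else in the skeleton is touched.

The reactant is `C=[C:5](C(C)N)[N+:9]#[C-:2]`. C5 is the substituted carbon of a terminal alkene; it carries the aminoethyl side chain and the isocyano group, attached through N9. N9 has the formal positive charge, and the terminal carbon C2 has the formal negative charge. The product is `C=[C:5](C(C)N)[C:2]#[N:9]`: same alkene, same side chain, but now C2 is the atom attached to C5 and N9 is the terminal atom, with no formal charges drawn. The triple bond between C2 and N9 is drawn on both sides, so the two-atom unit keeps its own link and only changes the end by which it hangs on C5.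

At the saddle point the reacting atoms C5, N9 and C2 form a ring of three atoms.

Questions to carry along. How high is the climb to that three-membered arrangement? What does the step give back on the product side? And how far does the barrier move when the same stationary points are re-evaluated with another functional and basis set?

Convention before any energies: what follows is electronic energy at B3LYP-D3(BJ)/def2-SVP in the gas phase wherever nothing else is named, with each barrier counted from the minimum at the reactant end of the path.

Starting with the level of the geometry itself, the calculation gives a barrier of 41.1 kcal/mol in electronic energy above the minimum at the reactant end of the path at B3LYP-D3(BJ)/def2-SVP in the gas phase. For the product side it gives a reaction energy of -18.3 kcal/mol in electronic energy between the minima at the two ends of the path at B3LYP-D3(BJ)/def2-SVP in the gas phase.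

Next, the same functional with the dispersion correction taken off. Here the calculation gives a barrier of 40.8 kcal/mol in electronic energy above the minimum at the reactant end of the path at B3LYP/def2-SVP//B3LYP-D3(BJ)/def2-SVP in the gas phase, along with a reaction energy of -18.6 kcal/mol in electronic energy between the minima at the two ends of the path at B3LYP/def2-SVP//B3LYP-D3(BJ)/def2-SVP in the gas phase. On the correction itself, at B3LYP-D3(BJ)/def2-SVP, in electronic energy, the D3(BJ) dispersion term moves the barrier, counted from the minimum at the reactant end of the path, by 0.3 kcal/mol, which counts as about the same.

Then the other functional, with the triple-zeta basis. The calculation gives a barrier of 36.9 kcal/mol in electronic energy above the minimum at the reactant end of the path at M06-2X/def2-TZVP//B3LYP-D3(BJ)/def2-SVP in the gas phase, and for the two ends it gives a reaction energy of -18.3 kcal/mol in electronic energy between the minima at the two ends of the path at M06-2X/def2-TZVP//B3LYP-D3(BJ)/def2-SVP in the gas phase. As for the shift against the starting level, going from B3LYP-D3(BJ)/def2-SVP to M06-2X/def2-TZVP//B3LYP-D3(BJ)/def2-SVP, in electronic energy in the gas phase, lowers the barrier, counted from the minimum at the reactant end of the path, by 4.2 kcal/mol.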